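Notes to self on `c1cncc(/[CH:8]=[CH:2]/[CH2:9][O:4][CH:3]=[CH2:6])c1>>c1cncc([C@H:8]([CH2:6][CH:3]=[O:4])[CH:2]=[CH2:9])c1`. Start from what is drawn. The reactant `[CH2:6]=[CH:3][O:4][CH2:9]/[CH:2]=[CH:8]/c1cccnc1` has a pyridyl ring on C8. C8 is double-bonded to C2, and C2 carries the methylene C9. C9 hangs on the ether oxygen O4, and O4 carries a vinyl group made of C3 and the terminal methylene C6. So there is an allyl part (C8, C2, C9) and a vinyl ether part (O4, C3, C6) joined through one oxygen.

The product `[CH2:9]=[CH:2][C@@H:8]([CH2:6][CH:3]=[O:4])c1cccnc1` tells which bonds have to change. C6-C8 forms. O4-C9 breaks. C3-O4 rises to a double bond, which gives the aldehyde. C9-C2 rises to a double bond, which gives the terminal vinyl group. C6-C3 drops to a single bond, and C2-C8 drops to a single bond. C8 ends up as a stereocentre bearing the pyridyl ring, the vinyl group and the chain to the aldehyde. At the transition state the reacting atoms form a ring of six atoms, in a chair shape.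

Now the view from the structures alone, before any number. The forecaster reasoned that the pyridyl ring is conjugated with the C2-C8 double bond in the reactant. It reasoned that this conjugation would be given up as C8 becomes tetrahedral, and that the cost should push the barrier above that of an unsubstituted allyl vinyl ether. The forecaster thought the ring could also spread out any radical or cationic character at C8, so that the net increase was expected to be limited. On the sequence, the forecaster argued that the carbon-oxygen bond is the weaker and more polarizable partner, so O4-C9 should stretch before C6-C8 contracts. The forecaster expected both bonds to be partly changed at the saddle point, so the transition state should sit in the middle of the path. It expected no intermediate, with everything going through one chair saddle point.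

Conventions for everything below: unless something else is named, an energy here is an electronic energy at B3LYP-D3(BJ)/def2-SVP in the gas phase, and a barrier is counted from the minimum at the reactant end of the path. Also, the bond orders are of Wiberg's kind, in the IAO basis and the charges are IAO charges.

Walking the path from the reactant end, the pair to watch is O4-C9 against C6-C8. On the way up, 27% into the stretch of the path in which the bonds change, the electronic energy at B3LYP-D3(BJ)/def2-SVP in the gas phase stands at 23.7 kcal/mol above the minimum at the reactant end of the path; C6-C8 is 2.51 Å long (bond order 0.16), O4-C9 is 1.82 Å long (0.58).

Where is the top? In the calculation, the transition state lies at 41% of the stretch of the path in which the bonds change. Its position: the blind forecast that the transition state would be central holds: judged by how far the bond changes have come, the transition state is central.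

How high is it? The path's own level gives a 26.1 kcal/mol barrier in electronic energy above the minimum at the reactant end of the path at B3LYP-D3(BJ)/def2-SVP in the gas phase. A single point on the same geometry gives a 31.8 kcal/mol barrier in electronic energy above the minimum at the reactant end of the path at ωB97M-V/def2-TZVP//B3LYP-D3(BJ)/def2-SVP in the gas phase. As for the height, the blind forecast of 27.0 kcal/mol for the barrier in electronic energy above the minimum at the reactant end of the path at B3LYP-D3(BJ)/def2-SVP in the gas phase came out 0.9 kcal/mol too high, which counts as a hit.

Which of the two bonds is further on at the saddle point? There, at the transition state, O4-C9 is further along than C6-C8. For the breaking bond, O4-C9 reaches half of its change at 34% of the stretch of the path in which the bonds change. For the forming bond, C6-C8 reaches half of its change at 57% of that stretch. The blind forecast that O4-C9 would change before C6-C8 along the path holds: along the path O4-C9 changes before C6-C8.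

Is there any pause between the two changes? Regarding the course of the path, the forecast that the path would run in one stage holds: along the path the bonds change in one stage.

The remaining thing to look at is the product end, where the new carbon-carbon bond and the distance from the oxygen to C9 show where the atoms stand: 96% into the stretch of the path in which the bonds change, the electronic energy at B3LYP-D3(BJ)/def2-SVP in the gas phase stands at 0.5 kcal/mol above the minimum at the reactant end of the path; C6-C8 is 1.68 Å long (bond order 0.88), O4-C9 is 2.47 Å long (0.03).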